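The bonds to be made and broken can be read from `C[C:2]#[N+:4][CH2-:3].C[C:7]([N+](=O)[O-])=[CH2:8]>>C[C:2]1=[N:4][CH2:3][C@@:7](C)([N+](=O)[O-])[CH2:8]1`: C2-C8 and C3-C7 form, and no bond breaks outright. As drawn, from left to right, this step is a 1,3-dipolar cycloaddition of a nitrile ylide to an alkene. The ylide reacts through a chain of three atoms, C2, N4 and C3. C2 carries a methyl group and a triple bond to N4, N4 has a formal plus charge, and C3 is a methylene end with a formal minus charge. In the alkene, C7 carries a methyl group and a nitro group, and C8 is a methylene end joined to C7 by the double bond. The new C2-C8 bond joins the methyl-bearing carbon of the ylide to the methylene end of the alkene. The new C3-C7 bond joins the methylene end of the ylide to the carbon with the nitro group. The product side is one molecule, a cyclic imine with a five-membered ring of C2, N4, C3, C7 and C8. C8-C7 drops to a single bond. The triple bond at C2 is a double bond to N4 in the product, and the formal charges at N4 and C3 are gone. C7 now holds four different groups, and the product is drawn as one of its two mirror-image forms. The energies are electronic, in the gas phase; only the level of the energy changes: the geometries are those of B3LYP-D3(BJ)/def2-SVP; a reaction energy is the difference between the separate, relaxed molecules of the two sides. From B3LYP-D3(BJ)/def2-SVP to B3LYP-D3(BJ)/def2-TZVP this step's reaction energy goes from -72.9 kcal/mol to -67.9 kcal/mol; the shift is +5.0 kcal/mol. Among the 262 steps counted for this class, the shift has a median of +4.9 kcal/mol, eight of ten from +4.1 kcal/mol to +5.8 kcal/mol; among those counted, this step lies inside that span. Given a further step of the class, the estimate of the reaction energy at B3LYP-D3(BJ)/def2-TZVP is the value at B3LYP-D3(BJ)/def2-SVP plus 4.9 kcal/mol; the margin is 0.9 kcal/mol, that span's farthest reach from its median; the margin tells how well the one level can stand in for the other in this class, not how accurate either is. This step by the rule: -72.9 kcal/mol plus 4.9 kcal/mol comes to -68.0 kcal/mol, where B3LYP-D3(BJ)/def2-TZVP gives -67.9 kcal/mol; the difference, 0.1 kcal/mol, is inside the margin. B3LYP-D3(BJ)/def2-TZVP puts this step's reaction energy too high: on the same geometries ωB97M-V/def2-TZVP gives -79.9 kcal/mol.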